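`CCC(=O)[C:7]1=[CH:3][C@H:1]([SiH3:4])[CH:8]=[CH:2]1`

The silyl group Si4 sits on C1, a ring carbon that also bears one hydrogen, and the propanoyl group, a ketone with an ethyl end, sits on C7, with C3 lying between C1 and C7. The reaction as drawn is `CCC(=O)[C:7]1=[CH:3][C@H:1]([SiH3:4])[CH:8]=[CH:2]1>>CCC(=O)[C:7]1=[CH:2][C@@H:8]([SiH3:4])[CH:1]=[CH:3]1`. The step drawn here, read from left to right, is a [1,5]-sigmatropic shift of a silyl group around a cyclopentadiene ring.

The reactant `CCC(=O)[C:7]1=[CH:3][C@H:1]([SiH3:4])[CH:8]=[CH:2]1` has a five-membered carbon ring with two double bonds, C7-C3 and C8-C2, joined through C2-C7, which is drawn as a single bond. C1 is the one ring carbon with four single bonds: it stands between C3 and C8, carries the silyl group and a hydrogen, and is the stereocentre of the molecule. C8 is bonded to C1 and C2 and bears one hydrogen, as do C2 and C3. C7 bears no hydrogen; its three neighbours are C2, C3 and the carbonyl carbon of the ketone, which places the ketone directly on the double bond C7-C3.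

In this step, Si4-C1 breaks and Si4-C8 forms, and the three hydrogens on silicon stay where they are. C1 and C8 are directly bonded, making the two silicon-bearing carbons ring neighbours. C1-C3 rises to a double bond and C7-C3 drops to a single bond. C2-C7 rises to a double bond and C8-C2 drops to a single bond.

The product `CCC(=O)[C:7]1=[CH:2][C@@H:8]([SiH3:4])[CH:1]=[CH:3]1` has its stereocentre at C8, which now bears the silyl group and one hydrogen, and its new double bonds are C1-C3 and C2-C7, the second of which carries the ketone at C7.

Barriers from the reactant at its lowest located minimum, in electronic energy, in the gas phase, on geometries optimised at B3LYP-D3(BJ)/def2-SVP. From B3LYP-D3(BJ)/def2-SVP to B3LYP-D3(BJ)/def2-TZVP this step's barrier goes from 13.3 kcal/mol to 13.1 kcal/mol: by -0.2 kcal/mol. The class's own record, 212 steps computed alike: a median move of -0.1 kcal/mol, eight of ten from -0.5 kcal/mol to +0.3 kcal/mol: this step lies inside that span. Between B3LYP-D3(BJ)/def2-SVP and B3LYP-D3(BJ)/def2-TZVP the class's median move is small, -0.1 kcal/mol: on a next step of this class computed alike it is the allowance that counts: 0.4 kcal/mol around the barrier at B3LYP-D3(BJ)/def2-SVP with the median added, as in eight of ten or more of these steps. Tried on this step: 13.2 kcal/mol expected, 13.1 kcal/mol found at B3LYP-D3(BJ)/def2-TZVP: off by 0.1 kcal/mol, inside the allowance.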